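`CC[CH:5]=[N+:4]=[N-:1].FC(F)(F)[C:6]#[CH:2]>>CC[C@H:5]1[N:4]=[N:1][CH:2]=[C:6]1C(F)(F)F`

`c1ccc([CH:5]=[N+:4]=[N-:1])cc1.FC(F)(F)[C:6]#[CH:2]>>FC(F)(F)[C:6]1=[CH:2][N:1]=[N:4][C@@H:5]1c1ccccc1`

Taken from left to right as drawn, the one reaction is a 1,3-dipolar cycloaddition of a diazo compound to an alkyne and so is the other.

Both reactions share one partner, the alkyne with a trifluoromethyl group on C6 and a hydrogen on C2. On the left-hand side of the ethyl member and of the phenyl member stand two separate molecules: that alkyne and a diazo compound, whose chain runs C5, N4, N1, with a formal positive charge on N4 and a formal negative charge on N1. On the right-hand side of each stands a single neutral molecule with a ring of five atoms, in the sequence C5, N4, N1, C2, C6. The right-hand side has two bonds that the left-hand side lacks: C5-C6 forms, and N1-C2 forms. C5-N4, drawn double on the left, drops to a single bond. C6-C2, drawn triple on the left, is a double bond on the right. No pair of atoms bonded on the left is unbonded on the right, and both formal charges are gone. The one group that is changed is the group on C5, ethyl in the ethyl member and phenyl in the phenyl member. On each side it sits directly on an atom whose bonds change: on the left on the carbon end of the diazo chain, on the right on the ring carbon that joins N4 and C6.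

Both reaction energies are defined alike: the difference between the separate, relaxed molecules of the two sides, with the left-hand side subtracted; structures are not part of the comparison: reactants and products are the gas-phase ones in both media; neither the kind of energy nor the level changes: each number is an electronic reaction energy at B3LYP-D3(BJ)/def2-SVP; lower means more negative or less positive, and a lower member is named only where the two differ by more than 1.0 kcal/mol. Taken in the gas phase, the reaction energy is -63.3 kcal/mol in the ethyl member's case and -54.5 kcal/mol in the phenyl member's: the ethyl member is lower in reaction energy by 8.8 kcal/mol. The ethyl member has a reaction energy of -64.1 kcal/mol in a conductor-like polarizable continuum model of acetonitrile, the phenyl member one of -55.4 kcal/mol; the ethyl member's reaction energy is the lower of the two, by 8.7 kcal/mol. On paper, the phenyl member's reaction forwards and the ethyl member's backwards add up to an exchange, whose energy is the phenyl member's reaction energy less the ethyl member's. The ethyl member's reaction energy shifts by -0.8 kcal/mol between the gas phase and the conductor-like model of acetonitrile; the phenyl member's shifts by -0.9 kcal/mol; the difference was +8.8 kcal/mol and becomes +8.7 kcal/mol: a change of 0.1 kcal/mol. From 315 reactions of this class 329 pairs were formed and counted: 0.6 kcal/mol is the median size of a difference's change, 1.0 kcal/mol that of a reaction energy's shift; in eight pairs out of ten the change is 1.6 kcal/mol or less; ranking is possible in the gas phase for 261 pairs: in the conductor-like model of acetonitrile the ranking comes out the same in 227, opposite in none, too close to call in 34; this pair was itself counted. On a further pair from this class, the difference in the gas phase serves as the estimate in the conductor-like model of acetonitrile, to within 1.6 kcal/mol eight times out of ten; of the 261 ranked pairs the ranking survives in 227; one reaction energy alone shifts by 1.0 kcal/mol in the median, more than the 0.6 kcal/mol of a difference but short of double; the counts compare one setting with the other and give no verdict on the continuum model. This pair's own difference changes by 0.1 kcal/mol between the two settings, within the rule's 1.6 kcal/mol; the ranking is the same both times: the ethyl member lies lower in the gas phase and in the conductor-like model of acetonitrile.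

How often such an estimate holds was counted on some computed cases of the class; for further cases it may hold less often.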